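A: How high is the barrier for this step?

B: Take the drawing first. `[Pd+:2]([c:8]1cnc(nc1N(NC(c1ccc2c(c1)[n:1]c[nH]2)=O)CC(C)C)C#N)(<-[P:6](C)(C)C)<-[OH:3][B-:7]1(OCCO1)[c:5]1ccc(F)cc1>>[Pd:2](<-[P:6](C)(C)C)([c:8]1cnc(C#N)nc1N(CC(C)C)NC(=O)c1cc2c([nH]c[n:1]2)cc1)([c:5]1ccc(cc1)F)<-[OH:3][B:7]1OCCO1`

A: What sits on the metal?

B: Pd2 carries trimethylphosphine through P6. Palladium also holds C8 of a six-membered ring with two nitrogens, which bears a nitrile and a side arm, and it holds O3, which joins it to B7. Boron carries O3, the fluorophenyl ring through C5, and the two oxygens of a five-membered glycol ring. O3 also carries H3, and N1 lies in the fused ring system at the end of the side arm. C5 already touches Pd2 at the start, though the drawing shows no bond between the two.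

A: What kind of step is this?

B: What happens here is a transmetalation from boron to palladium. Pd2-C5 forms and C5-B7 breaks.

A: Where do the numbers come from?

B: Geometries and energies were computed with OrbMol v2, a neural network potential.

B: A forecaster saw the drawing alone and read the start as a zwitterion, with a cationic square-planar palladium facing a four-coordinate borate. C5 seemed to lean into the vacant site opposite P6, so the four-membered ring of palladium, O3, B7 and C5 looked pre-organised and little reorganisation remained. The electron-poor cyanopyrimidinyl ligand appeared to make palladium more electrophilic, which helped, while the para fluorine slightly reduced the nucleophilicity of the migrating aryl and the phosphine opposite C5 worked against the new bond. The glycol ring kept boron compact, and its oxygens promised to stabilise the emerging three-coordinate boron, so the forecaster settled on a modest barrier. At the saddle point the forecaster pictured the aryl bridging both centres, with the bond from C5 to palladium nearly formed and the bond from C5 to B7 stretched only part of the way. The product seemed to gain from neutralising the charge separation, from a strong palladium to carbon bond and from a planar boron with good oxygen donation, and although O3 became a weak donor and the two aryl groups sat under strain, the forecaster judged the step clearly downhill.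

A: What did the calculation find?

B: Numbers mean electronic energy, gas phase, with barriers from the first minimum. The calculation gives a climb of 10.7 kcal/mol to the saddle point. Only one starting conformer was followed. The guess for the barrier, 11.0 kcal/mol, lay 0.3 kcal/mol too high. The second minimum sits 5.3 kcal/mol below the first. That leaves 16.0 kcal/mol for the reverse step. The guess for end minus start, -14.0 kcal/mol, lay 8.7 kcal/mol too low.

A: And the two bonds in play?

B: At the start Pd2-C5 is 2.37 Å, at the saddle point 2.17 Å, at the end 2.06 Å. On the forming bond at the saddle point the forecaster said 2.22 Å, which is 0.05 Å too long. C5-B7 is 1.64 Å at the start and 1.98 Å at the saddle point. On the breaking bond at the saddle point the forecaster said 1.88 Å, which is 0.10 Å too short.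

A: How are the groups arranged round palladium?

B: Around Pd2, C5 faces P6 and O3 faces C8 at the saddle point. At the saddle point the angle C8-Pd2-O3 comes to 168°; it is 172° at the start and 167° at the end. At the saddle point Pd2-C8 comes to 1.99 Å; it is 2.00 Å at the start and 1.99 Å at the end. Pd2-P6 moves from 2.23 Å through 2.29 Å at the saddle point to 2.36 Å.

A: And boron?

B: At the saddle point B7-O3 comes to 1.46 Å; it is 1.55 Å at the start and 1.38 Å at the end. The sum of the three oxygen-boron-oxygen angles at B7 is 326° at the start, 342° at the saddle point and 360° at the end.

A: Where does H3 go?

B: At the start H3···N1 is 2.8 Å, at the saddle point 2.8 Å, at the end 2.0 Å.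

A: What reference stands behind these energies?

B: The potential learned to reproduce ωB97M-V/def2-TZVPD energies and forces.

A: Where does the calculation stop?

B: No further arrangement of the groups round palladium was computed.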